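`C/[C:9]([CH3:2])=[CH:4]/[CH:6]=[N:7]/c1cccnc1`

Notes to self: read the structures first, numbers later. C9 carries two methyl groups, one of them C2, and a double bond to C4. C4 is joined to C6, and C6 is doubly bonded to N7. N7 carries a pyridine ring, attached through one of its ring carbons. The hydrogen to follow is H2, on C2. The reaction as drawn: `C/[C:9]([CH3:2])=[CH:4]/[CH:6]=[N:7]/c1cccnc1>>C[C:9](=[CH2:2])/[CH:4]=[CH:6]\[NH:7]c1cccnc1`. On the right, C2 is a methylene end on C9, the other methyl group stays on C9, and N7 holds the former H2 and the pyridine ring. So H2-C2 breaks and H2-N7 forms. Along the chain, C2-C9 rises to a double bond, C9-C4 drops to a single bond, C4-C6 rises to a double bond and C6-N7 drops to a single bond.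

The step drawn here, read from left to right, is a [1,5] sigmatropic shift of hydrogen from a methyl group, cis to the imine carbon and facing the lone pair of nitrogen, to the nitrogen of a 1-azadiene, giving a dienamine.

The forecaster reasoned that a carbon-hydrogen bond would have to stretch before the new bond contributed. It argued that the lone pair and electronegativity of N7 should make nitrogen a better hydrogen acceptor than carbon. The forecaster thought that the electron-poor pyridine ring would pull density through the chain and make the hydrogens of C2 more acidic. The forecaster judged that these effects should bring the barrier below the all-carbon case. It expected the partial breaking of a strong carbon-hydrogen bond to keep the barrier up. The forecaster pictured the hydrogen as shared between C2 and N7 at the transition state. It concluded that the breaking and forming bonds would change together, that the transition state would be central and that the path would run in one stage.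

Now the conventions for these notes. Unless something else is named, barriers are counted from the minimum at the reactant end of the path and given in electronic energy, in the gas phase, at B3LYP-D3(BJ)/def2-SVP. For the bonds, bond orders are Wiberg bond orders in the IAO basis.

Start with H2 between C2 and N7. 4% of the way along the stretch of the path in which the bonds change, the electronic energy at B3LYP-D3(BJ)/def2-SVP in the gas phase lies 9.6 kcal/mol above the minimum at the reactant end of the path; H2-N7 measures 1.93 Å (bond order 0.05), H2-C2 measures 1.10 Å (0.88). Now H2-N7 and H2-C2 once more. 44% of the way along that stretch, the energy lies at 25.4 kcal/mol; H2-N7 measures 1.32 Å (bond order 0.44), H2-C2 measures 1.40 Å (0.44). At 44% of that stretch the path is not yet at its end: the energy there lies 23.1 kcal/mol above the minimum at the product end of the path. The calculation gives a reaction energy of 2.3 kcal/mol at B3LYP-D3(BJ)/def2-SVP in the gas phase, in electronic energy, between the minima at the two ends of the path.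

How high is the barrier? It comes out as a 29.4 kcal/mol barrier at ωB97M-V/def2-TZVP//B3LYP-D3(BJ)/def2-SVP in the gas phase, in electronic energy, above the minimum at the reactant end of the path. Alongside it stands a 25.4 kcal/mol barrier at B3LYP-D3(BJ)/def2-SVP in the gas phase, in electronic energy, above the minimum at the reactant end of the path. The blind forecast of 32.0 kcal/mol for the barrier in electronic energy above the minimum at the reactant end of the path at B3LYP-D3(BJ)/def2-SVP in the gas phase proved 6.6 kcal/mol too high.

Where does the transition state lie? The blind forecast that the transition state would be central holds: at the transition state the two forming and breaking bonds stand, on average, at 52% of their change in bond order; under 40% counts as early and over 60% as late, so it is central; the per cent of the stretch measures something else, the place on the way.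

Does the path run in one stage or in several? The blind forecast that the path would run in one stage holds: the path runs in one stage.

Do the two bonds to H2 change together or one after the other? The forecast that the two bonds would change together along the path is left without a verdict here.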